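`[CH:2]#[N+:6][NH-:9].CC[C:7](C(=O)OC)=[CH2:1]`

Note to self, start with the ring: five reacting atoms at the saddle point, C2, N6, N9, C1 and C7, taken from this reaction: `[CH:2]#[N+:6][NH-:9].CC[C:7](C(=O)OC)=[CH2:1]>>CC[C@@:7]1(C(=O)OC)[CH:2]=[N:6][NH:9][CH2:1]1`. As drawn, from left to right, this step is a 1,3-dipolar cycloaddition of a nitrile imine to an alkene.

The nitrile imine is `[CH:2]#[N+:6][NH-:9]`. Read along its chain: C2 carries one hydrogen and a triple bond to N6, N6 carries a formal plus charge and no hydrogen, and N9 carries a formal minus charge and one hydrogen. The two formal charges cancel, and the molecule is neutral overall. Hydrogen is the sole substituent on C2 and on N9.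

The alkene is `CC[C:7](C(=O)OC)=[CH2:1]`. C1 is a bare methylene end, double-bonded to C7. All the substitution sits on C7: an ethyl group and a methyl ester group, with the carbonyl carbon of the ester attached directly to C7. No bond inside the ethyl group or the ester group changes.

Two bonds form between the molecules. C2-C7 forms, joining the hydrogen-bearing carbon of the chain to the substituted alkene carbon. N9-C1 forms, joining the terminal nitrogen to the methylene end. C2-N6 drops from a triple to a double bond. C7-C1 drops to a single bond. N6-N9 is drawn as a single bond on both sides of the arrow.

New in `CC[C@@:7]1(C(=O)OC)[CH:2]=[N:6][NH:9][CH2:1]1` is a ring closed through C7, C2, N6, N9 and C1, with the formal charges gone. C7 now bears four carbons, namely the ethyl carbon, the ester carbon, C1 and C2, and is drawn as a stereocentre with one configuration. N9 now bears C1 beside its hydrogen.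

Both barriers count from the separated molecules, at B3LYP-D3(BJ)/def2-SVP in the gas phase, with geometries and harmonic frequencies of that level; in this class two molecules meet at the saddle point. Zero-point energy is what a molecule's vibrations keep at absolute zero; a barrier takes in its change from starting point to saddle point. In electronic energy 2.2 kcal/mol, with zero-point energy 3.6 kcal/mol: this reaction's correction comes to +1.4 kcal/mol. In the 176 reactions counted for this class the median correction is +1.4 kcal/mol, four in five from +0.8 kcal/mol to +1.6 kcal/mol. What to try on a further reaction of the class: add 1.4 kcal/mol, allow a margin of 0.6 kcal/mol; at least four cases in five stayed inside that. Here: 2.2 kcal/mol plus 1.4 kcal/mol makes 3.6 kcal/mol, against 3.6 kcal/mol computed: 0.0 kcal/mol apart, inside the margin.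

How often such an estimate holds was counted on some computed cases of the class; for further cases it may hold less often.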